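In `Br[C:6]([CH:4]=[CH2:9])=[CH2:3].C1COC([CH:1]=[O:2])O1>>Br[C:6]1=[CH:4][CH2:9][C@@H:1](C2OCCO2)[O:2][CH2:3]1` the bonds to be made are C9-C1 and C3-O2, and no bond is drawn as breaking outright. The diene `[CH2:9]=[CH:4][C:6](=[CH2:3])Br` has two methylene ends, C9 and C3. The heterodienophile `[O:2]=[CH:1]C1OCCO1` offers its aldehyde carbon C1 and its aldehyde oxygen O2. C9 bonds to the carbon and C3 to the oxygen, and a ring closes through C6, C4, C9, C1, O2 and C3.

What must the remaining bonds do? C9-C4, C6-C3 and C1-O2 each drops to a single bond, and C4-C6 rises to a double bond. The bromine stays on C6. C1 keeps its five-membered ring with two oxygen atoms, drawn alike on both sides.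

The step drawn here, read from left to right, is a hetero-Diels-Alder reaction of a diene with a heterodienophile.

Where do the structures come from? The saddle point and the minima on both sides were optimised at B3LYP-D3(BJ)/def2-SVP, and every other level here is a single point on those geometries. At the saddle point the reacting atoms form a ring of six atoms, and the transition state is endo.

How high is that saddle point, and what lies between the two sides of the step? Unless something else is named, barriers are counted from the separated molecules and given in electronic energy, in the gas phase, at B3LYP-D3(BJ)/def2-SVP. The calculation arrives at a 13.4 kcal/mol barrier above the separated molecules, in electronic energy at B3LYP-D3(BJ)/def2-SVP in the gas phase. For the whole step it finds a reaction energy of -33.9 kcal/mol between the separate, relaxed molecules of the two sides, in electronic energy at B3LYP-D3(BJ)/def2-SVP in the gas phase.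

What do these two numbers become when the geometries stay and the level is exchanged? Take B3LYP/6-31G(d) next. Its single points yield a 22.3 kcal/mol barrier above the separated molecules, in electronic energy at B3LYP/6-31G(d)//B3LYP-D3(BJ)/def2-SVP in the gas phase. The two sides of the step stand apart by a reaction energy of -27.1 kcal/mol between the separate, relaxed molecules of the two sides, in electronic energy at B3LYP/6-31G(d)//B3LYP-D3(BJ)/def2-SVP in the gas phase. Set against B3LYP-D3(BJ)/def2-SVP, B3LYP/6-31G(d)//B3LYP-D3(BJ)/def2-SVP raises the barrier, counted from the separated molecules, by 8.9 kcal/mol; both barriers are in electronic energy in the gas phase.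

And with PBE0-D3(BJ)/def2-TZVP on the same structures? The saddle point now comes out with a 15.9 kcal/mol barrier above the separated molecules, in electronic energy at PBE0-D3(BJ)/def2-TZVP//B3LYP-D3(BJ)/def2-SVP in the gas phase. Across the whole step there is a reaction energy of -36.2 kcal/mol between the separate, relaxed molecules of the two sides, in electronic energy at PBE0-D3(BJ)/def2-TZVP//B3LYP-D3(BJ)/def2-SVP in the gas phase. Set against B3LYP-D3(BJ)/def2-SVP, PBE0-D3(BJ)/def2-TZVP//B3LYP-D3(BJ)/def2-SVP raises the barrier, counted from the separated molecules, by 2.5 kcal/mol; both barriers are in electronic energy in the gas phase.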